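Both reactants, `[CH2:3]=[CH:10]/[CH:11]=[CH:7]\[CH:2]=[CH:8]/[CH2:6]c1ccc(F)cc1` and `[CH2:3]=[CH:10]/[CH:11]=[CH:7]\[CH:2]=[CH:8]/[CH2:6]OC(C)(C)C`, have the same open chain of seven carbons. C6 is saturated and bears H6, and the double bonds sit at C8-C2, C7-C11 and C10-C3, with C3 as the methylene end. In one reactant C6 also bears a 4-fluorophenyl group; in the other it bears a tert-butoxy group, bonded through its oxygen.

The step, `Fc1ccc([CH2:6]/[CH:8]=[CH:2]\[CH:7]=[CH:11]/[CH:10]=[CH2:3])cc1>>Fc1ccc(/[CH:6]=[CH:8]/[CH:2]=[CH:7]\[CH:11]=[CH:10]/[CH3:3])cc1`, moves H6 from C6 to C3. H6-C6 breaks and H6-C3 forms, while C6-C8, C2-C7 and C11-C10 rise to double bonds and C8-C2, C7-C11 and C10-C3 drop to single bonds. The varied group stands on C6, an atom that loses a bond.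

What should such a group do to the barrier? The forecaster reasoned that the aryl ring would line up with the growing conjugated system once C6 began to flatten. It reasoned that the benzylic bond to H6 would be an intrinsically weak one. The forecaster judged that donation from the oxygen lone pair would be a weaker stabilization than the aryl conjugation. It thought the bond to H6 next to the ether oxygen would be stronger than the benzylic one. The forecaster expected the 4-fluorophenyl member to have the lower barrier, and it guessed a size for the gap.

Energies are given in electronic energy at ωB97M-V/def2-TZVP//B3LYP-D3(BJ)/def2-SVP in the gas phase, unless something else is named, and a barrier is counted from the reactant at its lowest located minimum. The blind forecast that the 4-fluorophenyl member would have the lower barrier does not hold: the barrier in electronic energy above the reactant at its lowest located minimum at ωB97M-V/def2-TZVP//B3LYP-D3(BJ)/def2-SVP in the gas phase for the 4-fluorophenyl member, 25.2 kcal/mol, is higher than that for the tert-butoxy member, 23.6 kcal/mol. On the size of the difference, the blind forecast of 2.5 kcal/mol for the gap by which the 4-fluorophenyl member would lie below the other, both barriers taken in electronic energy above the reactant at its lowest located minimum at ωB97M-V/def2-TZVP//B3LYP-D3(BJ)/def2-SVP in the gas phase, came out 4.1 kcal/mol too large. Read from one member to the other, the barrier in electronic energy above the reactant at its lowest located minimum at ωB97M-V/def2-TZVP//B3LYP-D3(BJ)/def2-SVP in the gas phase of the tert-butoxy member lies 1.6 kcal/mol below that of the 4-fluorophenyl member.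

Where does H6 stand at each transition state? Two bonds reach it: H6-C6 on the substituted carbon and H6-C3 at the methylene end. Bond orders are Wiberg bond orders in the IAO basis and charges are IAO charges, at B3LYP-D3(BJ)/def2-SVP. In the optimised structures, H6-C3 at the transition state of the 4-fluorophenyl member, 1.41 Å, is longer than H6-C6, 1.33 Å. With the tert-butoxy group on C6, H6-C3 at the transition state of the tert-butoxy member, 1.41 Å, is longer than H6-C6, 1.34 Å.

How evenly do these two bonds change? H6-C6 and H6-C3 are about equally far along at the transition state of the 4-fluorophenyl member, and at the transition state of the tert-butoxy member, H6-C6 and H6-C3 are about equally far along. The transition state is central in both members. The two members are about the same in the H6-C3 distance, the H6-C6 distance and the charge on C3, all at the transition state.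

The next question is the charge on the atom that carries the group. The charge on C6 at the transition state of the 4-fluorophenyl member, -0.19 e, is more negative than that at the transition state of the tert-butoxy member, 0.02 e. For the migrating atom, the computed structures have H6 with a charge of 0.16 e at the transition state of the 4-fluorophenyl member and H6 with a charge of 0.14 e at the transition state of the tert-butoxy member.

Where does the step end? The reaction energy in electronic energy between the separate, relaxed molecules of the two sides at ωB97M-V/def2-TZVP//B3LYP-D3(BJ)/def2-SVP in the gas phase for the 4-fluorophenyl member, -4.7 kcal/mol, is higher than that for the tert-butoxy member, -7.8 kcal/mol.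

The pair of barriers can also be taken where the geometries were optimised: the barrier in electronic energy above the reactant at its lowest located minimum at B3LYP-D3(BJ)/def2-SVP in the gas phase for the tert-butoxy member, 16.8 kcal/mol, is lower than that for the 4-fluorophenyl member, 18.2 kcal/mol.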